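Question: for the cycloaddition `C[C:5]([CH:2]=[CH2:9])=[CH2:8].CC(=O)/[CH:3]=[CH:4]/Cl>>CC(=O)[C@H:3]1[CH2:8][C:5](C)=[CH:2][CH2:9][C@@H:4]1Cl`, how high is the barrier at each of the levels applied to the same set of optimised structures, and by how much does each differ from the level of the geometry?

The bonds change within a ring of six reacting atoms at the saddle point: C9, C2, C5 and C8 from `[CH2:9]=[CH:2][C:5](=[CH2:8])C`, C3 and C4 from `CC(=O)/[CH:3]=[CH:4]/Cl`. Reading the drawn structures, two bonds form. C9-C4 forms between the unsubstituted methylene end of the diene and the carbon that bears chlorine. C8-C3 forms between the methylene end next to the methyl-bearing C5 and the carbon that bears the acetyl group. Inside the diene, C9-C2 drops to a single bond and C5-C8 drops to a single bond, while C2-C5 rises to a double bond. In the other partner, C4-C3 drops to a single bond. The result is `CC(=O)[C@H]1CC(C)=CC[C@@H]1Cl`, a cyclohexene with the acetyl group and the chlorine on neighbouring ring carbons. The diene reacts in its s-cis form, and the saddle point located is the exo one. The saddle point and the minima on both sides were optimised at B3LYP-D3(BJ)/def2-SVP in the gas phase; every other level is a single point on those structures.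

What remains open cannot be read off a drawing. How high is the barrier at the level of the geometry? What do the other levels make of the same saddle point? How much energy does ring closure release at each?

A convention comes before any energy: barriers are counted from the separated molecules; unless something else is named they are given in electronic energy, in the gas phase, at B3LYP-D3(BJ)/def2-SVP.

For the barriers, the barrier in electronic energy above the separated molecules in the gas phase, always with the saddle point and the minima on both sides as optimised at B3LYP-D3(BJ)/def2-SVP, comes to 11.7 kcal/mol at B3LYP-D3(BJ)/def2-SVP, 22.5 kcal/mol at B3LYP/def2-SVP, 15.5 kcal/mol at B3LYP-D3(BJ)/def2-TZVP, 15.3 kcal/mol at M06-2X/6-311+G(d,p), 12.9 kcal/mol at PBE0-D3(BJ)/def2-TZVP and 19.9 kcal/mol at ωB97X-D/def2-TZVP.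

The reaction energies take the same order of levels. The level of the geometry yields a -48.0 kcal/mol reaction energy in electronic energy between the separate, relaxed molecules of the two sides at B3LYP-D3(BJ)/def2-SVP in the gas phase. Next stands a -39.2 kcal/mol reaction energy in electronic energy between the separate, relaxed molecules of the two sides at B3LYP/def2-SVP//B3LYP-D3(BJ)/def2-SVP in the gas phase. With the other basis set the calculation finds a -40.4 kcal/mol reaction energy in electronic energy between the separate, relaxed molecules of the two sides at B3LYP-D3(BJ)/def2-TZVP//B3LYP-D3(BJ)/def2-SVP in the gas phase. Then comes a -49.8 kcal/mol reaction energy in electronic energy between the separate, relaxed molecules of the two sides at M06-2X/6-311+G(d,p)//B3LYP-D3(BJ)/def2-SVP in the gas phase. The fifth entry is a -51.3 kcal/mol reaction energy in electronic energy between the separate, relaxed molecules of the two sides at PBE0-D3(BJ)/def2-TZVP//B3LYP-D3(BJ)/def2-SVP in the gas phase. The series closes with a -47.7 kcal/mol reaction energy in electronic energy between the separate, relaxed molecules of the two sides at ωB97X-D/def2-TZVP//B3LYP-D3(BJ)/def2-SVP in the gas phase.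

Now the shifts of the barrier against the level of the geometry, level by level. Going from B3LYP-D3(BJ)/def2-SVP to B3LYP/def2-SVP//B3LYP-D3(BJ)/def2-SVP, in electronic energy in the gas phase, raises the barrier, counted from the separated molecules, by 10.8 kcal/mol. Going from B3LYP-D3(BJ)/def2-SVP to B3LYP-D3(BJ)/def2-TZVP//B3LYP-D3(BJ)/def2-SVP, in electronic energy in the gas phase, raises the barrier, counted from the separated molecules, by 3.7 kcal/mol. Going from B3LYP-D3(BJ)/def2-SVP to M06-2X/6-311+G(d,p)//B3LYP-D3(BJ)/def2-SVP, in electronic energy in the gas phase, raises the barrier, counted from the separated molecules, by 3.6 kcal/mol. Going from B3LYP-D3(BJ)/def2-SVP to PBE0-D3(BJ)/def2-TZVP//B3LYP-D3(BJ)/def2-SVP, in electronic energy in the gas phase, raises the barrier, counted from the separated molecules, by 1.2 kcal/mol. Going from B3LYP-D3(BJ)/def2-SVP to ωB97X-D/def2-TZVP//B3LYP-D3(BJ)/def2-SVP, in electronic energy in the gas phase, raises the barrier, counted from the separated molecules, by 8.1 kcal/mol.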